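In `Br[C:7]#[N+:3][O-:8].CO[C:6]1=[CH:2]CCC1=O>>CO[C@:6]12C(=O)CC[C@H:2]1[O:8][N:3]=[C:7]2Br`, the bonds to be made are C7-C6 and O8-C2, and no bond is broken outright as drawn. The step drawn here, read from left to right, is a 1,3-dipolar cycloaddition of a nitrile oxide to an alkene. The nitrile oxide, `[O-:8][N+:3]#[C:7]Br`, is a chain of bromine, C7, N3 and O8. C7 carries the bromine as its one substituent and is triple-bonded to N3. N3 bears a formal positive charge and O8, its terminal neighbour, a formal negative charge, and the molecule as a whole is neutral. The alkene, `CO[C:6]1=[CH:2]CCC1=O`, is a cyclopentenone with a ring of five carbon atoms, and its double bond is C6-C2, inside that ring. C6 bears a methoxy group and is bonded to the ketone carbon. C2 bears one hydrogen and is bonded to a methylene group, and a second methylene group links that one to the ketone carbon. The new bonds pair the carbon end of the nitrile oxide with the methoxy-bearing C6, and its oxygen end with the hydrogen-bearing C2. In the same step, C7-N3 drops to a double bond and C6-C2 drops to a single bond. The product, `CO[C@:6]12C(=O)CC[C@H:2]1[O:8][N:3]=[C:7]2Br`, has a new ring running through C6, C7, N3, O8 and C2, fused to the carbocycle along C6-C2, and it carries no formal charges. C6 now bears the methoxy group, C7, C2 and the ketone carbon; C2 bears its hydrogen and O8; C7 retains the bromine. Both C6 and C2 are drawn as stereocentres. Barriers from the separated molecules, in electronic energy, in the gas phase, on geometries optimised at B3LYP-D3(BJ)/def2-SVP. From B3LYP/def2-SVP to B3LYP-D3(BJ)/def2-SVP this step's barrier goes from 16.4 kcal/mol to 7.0 kcal/mol: by -9.4 kcal/mol. For that change the class's median is -7.7 kcal/mol over 1,453 steps computed alike; eight of ten lie between -9.1 kcal/mol and -6.3 kcal/mol; this step lies under the lower end of that span. Add the class's median to a barrier at B3LYP/def2-SVP: in eight of ten or more of these steps the sum lay within 1.4 kcal/mol of the barrier at B3LYP-D3(BJ)/def2-SVP; on a next step of the class allow for as much. For this step the sum is 8.7 kcal/mol and the barrier at B3LYP-D3(BJ)/def2-SVP 7.0 kcal/mol: 1.7 kcal/mol apart, outside the allowance.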